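Here is the problem as it is set. We have `C[C@@H:4]([OH:1])[C@@H:9](C)[C:7](=O)O>>C/[CH:4]=[CH:9]/C.O=[C:7](O)[OH:1]`, a single step in which one molecule gives two. What follows is electronic energy at B3LYP-D3/TZVP in the gas phase wherever nothing else is named, with each barrier counted from the reactant as the data set optimised it on its own. The energies are the RGD1 data set's own, at B3LYP-D3/TZVP; the set assigned the saddle point to this reaction with a trained classifier and reports no path followed from it at a DFT level; bond orders and charges are ours, at B3LYP-D3(BJ)/def2-SVP on the data set's geometries. How high is the barrier, and where between the two sides does the transition state stand?

We begin with the drawing. In the reactant, O1 is the hydroxyl oxygen on C4, C4 is bonded to C9, and C9 bears the carboxyl carbon C7. In the products, O1 sits on C7 as one of the hydroxyl groups of `O=[C:7](O)[OH:1]`, and C4 and C9 are the two alkene carbons of `C/[CH:4]=[CH:9]/C`. So C7-O1 forms, C9-C7 breaks, C4-O1 breaks, and C4-C9 rises to a double bond. The four reacting atoms close a ring of four at the saddle point.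

What would one say about the height from the structures alone? The forecaster reasoned that a four-centre arrangement should overlap poorly and that the barrier should therefore be large. It thought that the methyl groups on the two ring carbons should bring the barrier down somewhat. The forecaster argued that C7 could take up the incoming oxygen by loosening its carbonyl bond, so that the oxygen shift should not be the hardest part.

For this step the calculation gives a barrier of 68.2 kcal/mol in electronic energy at B3LYP-D3/TZVP in the gas phase (above the reactant as the data set optimised it on its own). On the height, then: the blind forecast of 57.0 kcal/mol for the barrier in electronic energy at B3LYP-D3/TZVP in the gas phase (above the reactant as the data set optimised it on its own) came out 11.2 kcal/mol too low. Between the two sides the calculation gives a reaction energy of 24.3 kcal/mol in electronic energy at B3LYP-D3/TZVP in the gas phase (between the molecules of the two sides, each as the data set optimised it on its own). For the back reaction we get a reverse barrier of 43.9 kcal/mol in electronic energy at B3LYP-D3/TZVP in the gas phase (above the separate products, each as the data set optimised it on its own).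

Next, the shape of the ring at the saddle point. The forecaster expected the new bond to C7 to pull the oxygen across, so that the carbon-oxygen bond should be stretched clearly. It guessed that the stretched carbon-carbon bond would be the longer of the two breaking bonds.

The calculated geometry has lengths of 1.64 Å for C7-O1 and 1.81 Å for C9-C7 and 2.03 Å for C4-O1 at the transition state. On the carbon-carbon bond: the forecast of 2.15 Å for C9-C7 came out 0.34 Å too long. On the breaking carbon-oxygen bond: the forecast of 2.05 Å for C4-O1 came out 0.02 Å too long, which counts as a hit.

How far has each bond come? We need a measure: by bond order is meant the Wiberg bond order in the IAO basis, by charge the IAO charge, at B3LYP-D3(BJ)/def2-SVP on the data set's geometries. With it, C7-O1 stands at 59% of its change in bond order at the transition state, C9-C7 stands at 40% of its change in bond order, and C4-O1 stands at 65% of its change in bond order. Comparing the two breaking bonds, at the transition state, C9-C7 is less advanced than C4-O1, and the bond order of C4-O1 at the transition state, 0.33, is smaller than that of C9-C7, 0.56. The bond that is to be the alkene shows a bond order of 1.25 for C4-C9 at the transition state. For the ring as a whole, on average the three forming and breaking bonds stand at 55% of their change in bond order, and the calculation gives a synchronicity of 0.87 at the transition state.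

In short: a barrier of 68.2 kcal/mol in electronic energy at B3LYP-D3/TZVP in the gas phase (above the reactant as the data set optimised it on its own); a central transition state.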